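What sits on the atoms that are going to react? Take the imine of the cyclopropyl member, `C/[N:9]=[CH:8]/C1CC1`: N9 bears a methyl group, C8 bears one hydrogen and the cyclopropyl group, and a double bond joins C8 to N9. Its partner in all four members is the diene `[CH2:6]=[CH:4][CH:2]=[CH2:1]`, whose end carbons C1 and C6 are methylene groups. The inner carbons C2 and C4 each carry one hydrogen. Drawn in full, the step is `[CH2:6]=[CH:4][CH:2]=[CH2:1].C/[N:9]=[CH:8]/C1CC1>>C[N:9]1[CH2:1][CH:2]=[CH:4][CH2:6][C@@H:8]1C1CC1`.

Which bonds have to change? Two bonds form, C6-C8 and C1-N9, in the same step, so a ring closes. C8-N9 drops to a single bond, C6-C4 drops to a single bond, C2-C1 drops to a single bond, and C4-C2 rises to a double bond. The product `C[N:9]1[CH2:1][CH:2]=[CH:4][CH2:6][C@@H:8]1C1CC1` is a six-membered ring that contains N9, and its one ring double bond lies between C2 and C4. At the transition state, the reacting atoms of every member form a ring of six atoms.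

What differs, then? One position: the group on C8, the imine carbon that receives the new carbon-carbon bond. N9 keeps its methyl group in all four imines, and in each of them the group is tied to C8 through a ring carbon. The cyclopropyl group closes a ring of three carbons. In `C/[N:9]=[CH:8]/C1CCC1` the cyclobutyl group closes a ring of four carbons. `C/[N:9]=[CH:8]/c1cccc(F)c1` carries the 3-fluorophenyl group, a benzene ring with one fluorine on it. `C/[N:9]=[CH:8]/C1OCCO1` carries the 1,3-dioxolan-2-yl group, a five-membered ring in which both oxygen atoms are bonded to the carbon attached to C8. The drawings thus give three kinds of group: two saturated carbon rings, one benzene ring bearing fluorine, and one ring with two oxygen atoms.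

Can the structures alone rank the barriers? The forecaster reasoned that such an imine would be a reluctant partner and that anything lowering its acceptor orbital would help. It reasoned that the 3-fluorophenyl group would do this best, since its ring would conjugate with the double bond and its fluorine would pull electron density from that ring. The forecaster expected that the 1,3-dioxolan-2-yl group would come second, because the inductive pull of its two oxygen atoms should lower the acceptor orbital. Cyclobutyl was thought to be an ordinary weak donor and should come third. The forecaster judged that cyclopropyl would stand highest, since its bent bonds should conjugate with the imine in the reactant and that conjugation would be lost as C8 turned tetrahedral.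

Any energy needs a stated convention before it can be trusted. Unless the sentence names something else, read every energy as electronic energy at ωB97M-V/def2-TZVP on geometries from B3LYP-D3(BJ)/def2-SVP in the gas phase and every barrier as measured from the separated molecules.

Now the barriers. The blind forecast that the barriers would rise in the order the 3-fluorophenyl member, the 1,3-dioxolan-2-yl member, the cyclobutyl member and the cyclopropyl member does not hold: in rising order of the barrier in electronic energy above the separated molecules at ωB97M-V/def2-TZVP//B3LYP-D3(BJ)/def2-SVP in the gas phase: the 1,3-dioxolan-2-yl member, 21.6 kcal/mol; the 3-fluorophenyl member, 23.1 kcal/mol, and the cyclobutyl member, 23.4 kcal/mol, about the same; the cyclopropyl member, 25.2 kcal/mol.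

How wide is the spread across the four? The calculation has a range of 3.6 kcal/mol between the lowest and the highest value of the barrier in electronic energy above the separated molecules at ωB97M-V/def2-TZVP//B3LYP-D3(BJ)/def2-SVP in the gas phase in the series. A second yardstick supplies a range of 5.5 kcal/mol between the lowest and the highest value of the barrier in electronic energy above the separated molecules at B3LYP-D3(BJ)/def2-SVP in the gas phase in the series.

Does the reaction energy go along with the barrier? In rising order of the reaction energy in electronic energy between the separate, relaxed molecules of the two sides at ωB97M-V/def2-TZVP//B3LYP-D3(BJ)/def2-SVP in the gas phase: the 1,3-dioxolan-2-yl member, -35.5 kcal/mol; the cyclobutyl member, -32.7 kcal/mol, and the cyclopropyl member, -32.5 kcal/mol, and the 3-fluorophenyl member, -32.1 kcal/mol, about the same.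

What has to be known next is how far the bonds have come at the saddle point, and that needs a definition. By bond order is meant the Wiberg bond order in the IAO basis, at B3LYP-D3(BJ)/def2-SVP. The transition state is early in all four members. On average the two forming bonds stand at 38% of their change in bond order at the transition state of the 1,3-dioxolan-2-yl member, and on average the two forming bonds stand at 39% of their change in bond order at the transition state of the cyclopropyl member. On average the two forming bonds stand at 38% of their change in bond order at the transition state of the cyclobutyl member, and on average the two forming bonds stand at 37% of their change in bond order at the transition state of the 3-fluorophenyl member.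

An average can hide an uneven pair, so how evenly do the two new bonds share the change? The optimised structures have a synchronicity of 0.90 at the transition state of the 1,3-dioxolan-2-yl member and a synchronicity of 0.68 at the transition state of the cyclobutyl member. The remaining two members come with a synchronicity of 0.56 at the transition state of the cyclopropyl member and a synchronicity of 0.51 at the transition state of the 3-fluorophenyl member.

Which of the new bonds has come further? At the transition state of the cyclopropyl member, C1-N9 is further along than C6-C8. C1-N9 is further along than C6-C8 at the transition state of the cyclobutyl member, and C1-N9 is further along than C6-C8 at the transition state of the 3-fluorophenyl member.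

Lengths give a second view of the same saddle points. Take the new carbon-carbon bond. In rising order of the length of C6-C8 at the transition state: the 1,3-dioxolan-2-yl member, 2.28 Å; the cyclobutyl member, 2.50 Å; the cyclopropyl member, 2.65 Å; the 3-fluorophenyl member, 2.70 Å. Does this distance go along with the barrier?

Among the four members, in four of the five pairs that differ in both, the lower barrier in electronic energy above the separated molecules at ωB97M-V/def2-TZVP//B3LYP-D3(BJ)/def2-SVP in the gas phase goes with the shorter C6-C8 distance at the transition state, in the other one with the longer.

Now the new carbon-nitrogen bond. In rising order of the length of C1-N9 at the transition state: the cyclopropyl member, 1.82 Å, and the 3-fluorophenyl member, 1.83 Å, about the same; the cyclobutyl member, 1.90 Å; the 1,3-dioxolan-2-yl member, 2.05 Å. And does this distance go along with the barrier?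

Among the four members, in every pair that differs in both, the lower barrier in electronic energy above the separated molecules at ωB97M-V/def2-TZVP//B3LYP-D3(BJ)/def2-SVP in the gas phase goes with the longer C1-N9 distance at the transition state; in one further pair the barrier differs though that distance does not.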